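`CC(C)/[CH:7]=[S+:8]/[O-:3].CCC[CH:4]=[CH2:6]`

An isopropyl group sits on C7 of the sulfine, and C7 is bonded to S8, which carries O3. Sulfur bears a formal positive charge and oxygen a formal negative one. The alkene has a propyl group on C4, while C6 is a bare methylene end. The change as drawn is `CC(C)/[CH:7]=[S+:8]/[O-:3].CCC[CH:4]=[CH2:6]>>CCC[C@@H:4]1[O:3][S:8][C@H:7](C(C)C)[CH2:6]1`. Two bonds form, C7-C6 and O3-C4, and the product holds a ring of five atoms: C4, O3, S8, C7 and C6. C7-S8 drops to a single bond, and C6-C4 drops to a single bond. The propyl group stays on C4 and the isopropyl group stays on C7. As drawn, from left to right, this step is a 1,3-dipolar cycloaddition of a sulfine (a thiocarbonyl oxide) to an alkene. The path runs through an endo transition state.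

How high should the climb be? The forecaster reasoned that neither partner was activated. The forecaster thought that the propyl group offered only a weak electron release and no conjugative help. The forecaster judged that the isopropyl group added no electronic push. The forecaster expected a barrier typical of unactivated partners.

How far down should the step lead? The forecaster reasoned that two strong single bonds would replace two pi bonds. The forecaster thought that the weak carbon-sulfur pi bond would help the balance. The forecaster argued that the sulfur-oxygen single bond left in the ring and the lost delocalization of the dipole would offset part of that gain. The forecaster expected a clearly downhill step.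

Which number belongs to the climb? The level is ωB97M-V/def2-TZVP//B3LYP-D3(BJ)/def2-SVP in the gas phase and the energies are given in electronic energy, unless something else is named; a barrier is counted from the separated molecules. The calculation finds a barrier of 17.3 kcal/mol in electronic energy above the separated molecules at ωB97M-V/def2-TZVP//B3LYP-D3(BJ)/def2-SVP in the gas phase. The blind forecast of 22.0 kcal/mol for the barrier in electronic energy above the separated molecules at ωB97M-V/def2-TZVP//B3LYP-D3(BJ)/def2-SVP in the gas phase was 4.7 kcal/mol too high.

From where is that climb counted? A second count gives a barrier of 21.2 kcal/mol in electronic energy above the complex of the two partners at ωB97M-V/def2-TZVP//B3LYP-D3(BJ)/def2-SVP in the gas phase. The distance between the two zeros has its own figure: counted from the complex of the two partners the barrier in electronic energy at B3LYP-D3(BJ)/def2-SVP in the gas phase is 6.5 kcal/mol higher than counted from the separated molecules. Keep basis-set superposition in mind: with a double-zeta basis, partners that sit close use each other's basis functions, so the complex and the saddle point both come out a few kcal/mol too low relative to the separated molecules.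

What do other levels make of the same geometries? The barrier in electronic energy above the separated molecules in the gas phase, always with the saddle point and the minima on both sides as optimised at B3LYP-D3(BJ)/def2-SVP, comes to 6.3 kcal/mol at B3LYP-D3(BJ)/def2-SVP, 6.0 kcal/mol at PBE0-D3(BJ)/def2-SVP, 13.7 kcal/mol at PBE0-D3(BJ)/def2-TZVP, 19.8 kcal/mol at ωB97X-D/def2-TZVP and 17.3 kcal/mol at ωB97M-V/def2-TZVP. Each shift against the level of the geometry has its own size. In electronic energy in the gas phase, the change from B3LYP-D3(BJ)/def2-SVP to PBE0-D3(BJ)/def2-SVP//B3LYP-D3(BJ)/def2-SVP moves the barrier, counted from the separated molecules, by 0.3 kcal/mol, which counts as about the same. Next, in electronic energy in the gas phase, the change from B3LYP-D3(BJ)/def2-SVP to PBE0-D3(BJ)/def2-TZVP//B3LYP-D3(BJ)/def2-SVP raises the barrier, counted from the separated molecules, by 7.4 kcal/mol. Then, in electronic energy in the gas phase, the change from B3LYP-D3(BJ)/def2-SVP to ωB97X-D/def2-TZVP//B3LYP-D3(BJ)/def2-SVP raises the barrier, counted from the separated molecules, by 13.5 kcal/mol.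

Here the continuum models enter. Going from the gas phase to a conductor-like polarizable continuum model of acetonitrile at B3LYP-D3(BJ)/def2-SVP, in electronic energy, raises the barrier, counted from the separated molecules, by 1.6 kcal/mol. Next, going from the gas phase to the SMD (solvation model based on density) continuum model of acetonitrile at B3LYP-D3(BJ)/def2-SVP, in electronic energy, raises the barrier, counted from the separated molecules, by 1.6 kcal/mol. Then, going from the gas phase to a conductor-like polarizable continuum model of toluene at B3LYP-D3(BJ)/def2-SVP, in electronic energy, moves the barrier, counted from the separated molecules, by 0.9 kcal/mol, which counts as about the same. Finally, going from the gas phase to the SMD (solvation model based on density) continuum model of toluene at B3LYP-D3(BJ)/def2-SVP, in electronic energy, raises the barrier, counted from the separated molecules, by 1.3 kcal/mol.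

Where does the step lead? The path has a reaction energy in electronic energy between the minima at the two ends of the path at ωB97M-V/def2-TZVP//B3LYP-D3(BJ)/def2-SVP in the gas phase that comes to -32.7 kcal/mol. It also has a reaction energy in electronic energy between the minima at the two ends of the path at B3LYP-D3(BJ)/def2-SVP in the gas phase that comes to -39.2 kcal/mol. The step has a reaction energy in electronic energy between the separate, relaxed molecules of the two sides at ωB97M-V/def2-TZVP//B3LYP-D3(BJ)/def2-SVP in the gas phase that comes to -38.9 kcal/mol. The blind forecast of -28.0 kcal/mol for the reaction energy in electronic energy between the separate, relaxed molecules of the two sides at ωB97M-V/def2-TZVP//B3LYP-D3(BJ)/def2-SVP in the gas phase was 10.9 kcal/mol too high.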